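The groups around the reacting atoms can be read from the drawing: `CCOC(=O)[C:3]#[N+:9][N-:2]C.FC(F)(F)[C:7]#[N:6]>>CCOC(=O)[c:3]1[n:9][n:2](C)[c:7](C(F)(F)F)[n:6]1`. On one side, C3 carries the ethyl ester group and is drawn with a triple bond to N9, which bears the formal positive charge. N9 is joined to N2, which bears the formal negative charge and the methyl group. On the other side, C7 carries the trifluoromethyl group and is drawn with a triple bond to N6. Two bonds form, C3-N6 and N2-C7. They close a five-membered ring of C3, N9, N2, C7 and N6 in the product, where the ester group stays on C3, the methyl group on N2 and the trifluoromethyl group on C7.

As drawn, from left to right, this step is a 1,3-dipolar cycloaddition of a nitrile imine to a cyano group.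

At the saddle point the reacting atoms form a ring of five atoms. That saddle point and the minima on both sides were optimised at B3LYP-D3(BJ)/def2-SVP in gas phase, and each further level discussed here is a single point on those geometries. The discussion concerns these levels and this one saddle point. How high is the barrier at the level of the geometries? How does the figure read from a second starting point? And what does each further level give for the barrier and the reaction energy?

For the numbers that now come, unless something else is named, an energy here is an electronic energy at B3LYP-D3(BJ)/def2-SVP in the gas phase and a barrier is counted from the separated molecules. The calculation finds a barrier of 0.0 kcal/mol at B3LYP-D3(BJ)/def2-SVP in the gas phase, in electronic energy, above the separated molecules. What happens when the count starts from the complex of the two partners instead? That count comes to a barrier of 6.4 kcal/mol at B3LYP-D3(BJ)/def2-SVP in the gas phase, in electronic energy, above the complex of the two partners. Counted from the complex of the two partners the barrier in electronic energy at B3LYP-D3(BJ)/def2-SVP in the gas phase is 6.4 kcal/mol higher than counted from the separated molecules. One caution: in a basis of this size each partner borrows the other's basis functions once the two are close, which lowers the complex and the transition state by a few kcal/mol against the separated molecules (basis-set superposition). What separates the two ends of the step? The optimised structures have between them a -90.5 kcal/mol reaction energy at B3LYP-D3(BJ)/def2-SVP in the gas phase, in electronic energy, between the separate, relaxed molecules of the two sides.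

The next level keeps the functional and takes another basis set. On the same geometries it yields a barrier of 0.0 kcal/mol at B3LYP-D3(BJ)/6-31G(d)//B3LYP-D3(BJ)/def2-SVP in the gas phase, in electronic energy, above the separated molecules. Beside it stands a barrier of 6.0 kcal/mol at B3LYP-D3(BJ)/6-31G(d)//B3LYP-D3(BJ)/def2-SVP in the gas phase, in electronic energy, above the complex of the two partners. Set against B3LYP-D3(BJ)/def2-SVP, B3LYP-D3(BJ)/6-31G(d)//B3LYP-D3(BJ)/def2-SVP moves the barrier, counted from the separated molecules, by 0.0 kcal/mol: the two values count as about the same; both barriers are in electronic energy in the gas phase. For the two ends of the step, those geometries carry a -89.1 kcal/mol reaction energy at B3LYP-D3(BJ)/6-31G(d)//B3LYP-D3(BJ)/def2-SVP in the gas phase, in electronic energy, between the separate, relaxed molecules of the two sides.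

The remaining level differs in both functional and basis set. On the same geometries the calculation arrives at a barrier of 7.2 kcal/mol at ωB97X-D/def2-TZVP//B3LYP-D3(BJ)/def2-SVP in the gas phase, in electronic energy, above the separated molecules. Set against B3LYP-D3(BJ)/def2-SVP, ωB97X-D/def2-TZVP//B3LYP-D3(BJ)/def2-SVP raises the barrier, counted from the separated molecules, by 7.2 kcal/mol; both barriers are in electronic energy in the gas phase. For the two ends of the step, those geometries carry a -90.9 kcal/mol reaction energy at ωB97X-D/def2-TZVP//B3LYP-D3(BJ)/def2-SVP in the gas phase, in electronic energy, between the separate, relaxed molecules of the two sides.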